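Which bonds are made and broken in `CC[C:7]#[C:2]CC.C[S:5][OH:6]>>CC/[CH:7]=[C:2](\CC)[S@@:5](C)=[O:6]`, and what does its barrier tell me about a next step of its kind?

C7-H6 and C2-S5 have to be made, and O6-H6 has to be broken. As drawn, from left to right, this step is a syn addition of a sulfenic acid to an alkyne over five centres, giving the vinyl sulfoxide. The alkyne `CC[C:7]#[C:2]CC` has a triple bond between C7 and C2, and each of these two carbons carries one ethyl group. The sulfenic acid `C[S:5][OH:6]` has a methyl group on S5, and S5 is bound to O6, which carries H6. In the product `CC/[CH:7]=[C:2](\CC)[S@@:5](C)=[O:6]`, C7-C2 is a double bond, C7 bears the new H6 and C2 bears the new S5, and O6 is drawn doubly bound to S5. The two ethyl groups are drawn on the same side of that double bond, with H6 and S5 on the other.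

On geometries from B3LYP-D3(BJ)/def2-SVP throughout: electronic energies in the gas phase, with barriers from the separated molecules. From B3LYP-D3(BJ)/def2-SVP to B3LYP-D3(BJ)/def2-TZVP this step's barrier goes from 9.4 kcal/mol to 11.1 kcal/mol: by +1.7 kcal/mol. The median move among 338 steps of its class computed alike is +1.7 kcal/mol; eight of ten of those steps lie between +1.2 kcal/mol and +2.8 kcal/mol: this step lies inside that span. What carries over to a next step computed alike is the barrier at B3LYP-D3(BJ)/def2-SVP plus the class's median, with an allowance of 1.1 kcal/mol, as an estimate of the barrier at B3LYP-D3(BJ)/def2-TZVP: the sum lay that near in eight of ten or more of the steps counted. The bare distance between this step's two barriers is 1.7 kcal/mol; the class's median added gives a sum of 11.1 kcal/mol, 0.0 kcal/mol away: within the allowance. This step belongs to the 338 steps counted.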